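Question: in the step `CC(=O)[N-:6][N+:7](C)=[CH2:8].O=[N+]([O-])[CH:5]=[CH2:9]>>CC(=O)[N:6]1[N:7](C)[CH2:8][C@H:5]([N+](=O)[O-])[CH2:9]1`, which bonds change between which atoms, and what barrier does the step carry?

Two new bonds have to be made, C8-C5 and N6-C9, while C8-N7 drops to a single bond and C5-C9 drops to a single bond. As drawn, from left to right, this step is a 1,3-dipolar cycloaddition of an azomethine imine to an alkene.

The azomethine imine is `CC(=O)[N-:6][N+:7](C)=[CH2:8]`. Its reacting chain runs from N6, which carries the formal negative charge and an acetyl group, through N7, which carries the formal positive charge and a methyl group, to C8, a methylene end joined to N7 by a double bond. N6 and N7 are joined by a single bond as drawn, and that link stays in place. The alkene is `O=[N+]([O-])[CH:5]=[CH2:9]`, nitroethene. Its two carbons differ: C5 carries the nitro group and one hydrogen, and C9 is a methylene end with two hydrogens. The nitro group holds its own pair of formal charges, and none of its bonds changes.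

The labels pair the ends: C8, the methylene end of the azomethine imine, meets C5, the carbon with the nitro group, and N6 meets C9, the methylene end of the alkene. The step joins two molecules into one, and no atom is lost. The product `CC(=O)[N:6]1[CH2:9][C@@H:5]([N+](=O)[O-])[CH2:8][N:7]1C` holds a new five-membered ring of N6, N7, C8, C5 and C9. N6 and N7 now carry no formal charge, and C5, bearing the nitro group, is drawn as a stereocentre. The transition state of the step has exo shape.

Barriers from the complex of the two partners, in electronic energy, in the gas phase, on geometries optimised at B3LYP-D3(BJ)/def2-SVP. The barriers here count from the complex to which the two molecules first bind: at B3LYP-D3(BJ)/def2-SVP it lies 4.1 kcal/mol below them, and from them the barrier would read -1.3 kcal/mol, a negative number. One caution: in a basis of this size each partner borrows the other's basis functions once the two are close, which lowers the complex and the transition state by a few kcal/mol against the separated molecules (basis-set superposition). This step's barrier reads 2.8 kcal/mol at B3LYP-D3(BJ)/def2-SVP and 5.0 kcal/mol at B3LYP-D3(BJ)/def2-TZVP, a move by +2.2 kcal/mol. Eight of ten of the 133 steps of its class computed alike show a move between +1.6 kcal/mol and +2.9 kcal/mol, with a median of +2.3 kcal/mol: this step lies inside that span. What to allow for on a next step of this class computed alike: 0.7 kcal/mol around the barrier at B3LYP-D3(BJ)/def2-SVP with the class's median added, as in eight of ten or more of these steps. For this step too the sum came within the allowance: 5.1 kcal/mol, 0.1 kcal/mol from its barrier at B3LYP-D3(BJ)/def2-TZVP; taken as it is, the barrier at B3LYP-D3(BJ)/def2-SVP misses that at B3LYP-D3(BJ)/def2-TZVP by 2.2 kcal/mol; this step is itself among the 133 steps counted.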